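The ring in which the bonds change has six atoms at the saddle point of `O=[N+]([O-])/[CH:2]=[CH:4]\[CH2:6][O:5][CH:3]=[CH2:7]>>O=[N+]([O-])[C@H:2]([CH2:7][CH:3]=[O:5])[CH:4]=[CH2:6]`: C7, C3, O5, C6, C4 and C2, and its shape there is a boat. The reactant is an open chain, an allyl vinyl ether that carries a nitro group. C7 is a terminal methylene carbon joined by a double bond to C3, and C3 carries one hydrogen and O5. O5 links C3 to the methylene carbon C6. C6 is attached to C4, and C4 is joined by a double bond to C2, which carries one hydrogen and the nitro group. As drawn, C6 and the nitro group stand on the same side of that double bond. The two ends of the chain, C7 and C2, are the atoms that meet: C7-C2 forms. At the centre of the chain, O5-C6 breaks. The double bonds then shift along each of the two fragments. C3-O5 rises to a double bond, and C7-C3 drops to a single bond, which leaves C3 as an aldehyde carbon and C7 as a methylene carbon. C6-C4 rises to a double bond, and C4-C2 drops to a single bond, which leaves C6 as the terminal carbon of a vinyl group. In the product, C2 bears four different groups: the hydrogen, the nitro group, the vinyl group and the arm that runs through C7 to the aldehyde. The atom C2 is therefore a stereocentre. All of these changes belong to the same step and pass through one saddle point. How high is that saddle point?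

Each number in a solvent rests on single points at the gas-phase geometries, in electronic energy at B3LYP-D3(BJ)/def2-SVP, and is set against the gas phase; the barrier is counted from the minimum at the reactant end of the path; up to 0.5 kcal/mol counts as about the same. The calculation gives this rearrangement a barrier of 34.6 kcal/mol in the gas phase. Acetonitrile lowers the barrier by 0.1 kcal/mol in the conductor-like model and leaves it unchanged to the tenth of a kcal/mol in SMD: both count as about the same as in the gas phase. Toluene leaves the barrier unchanged to the tenth of a kcal/mol in the conductor-like model and lowers it by 0.1 kcal/mol in SMD: both count as about the same as in the gas phase. Acetonitrile and toluene leave the barrier about where the other does, 0.1 kcal/mol apart, both in the conductor-like model. The charges are IAO charges. The labelled atoms are the six of the chain running from C7 through C3, O5, C6 and C4 to C2 as drawn, and at them C7-C2 forms, O5-C6 breaks, C3-O5 and C6-C4 each rise to a double bond, and C7-C3 and C4-C2 each drop to a single bond. The labelled atoms bear 0.15 e more charge, whatever its sign, at the transition state than at the reactant end of the path. Of every 100 steps computed alike whose labelled atoms bear over 0.10 e more charge, signs aside, at the transition state, acetonitrile in the conductor-like model lowers the barrier in 64, leaves it about the same in 20 and raises it in 16: this step is one of the 20 with about the same barrier; in SMD acetonitrile leaves this step's barrier about the same.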